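How far along its path does the saddle point of the step below lie, how does that go with the reaction energy, and does this step go with its class? At the reactant end of the path, before any bond has started to change, the molecule is the one on the left of `CC(=O)[C@H:7]1C[CH:2]=[CH:6][CH:9]=[CH:4]1>>CC(=O)[C:7]1=[CH:4][CH:9]=[CH:6][CH2:2]C1`. The step drawn here, read from left to right, is a [1,5]-sigmatropic hydrogen shift.

The reactant is a neutral ring of six carbons. Going round it, the ring atoms are C7, an unlabelled methylene carbon, C2, C6, C9 and C4, and C4 is bonded back to C7. C6-C2 and C4-C9 are drawn as double bonds and C9-C6 as a single bond between them, so C2, C6, C9 and C4 make up a diene. C7 is saturated and carries two groups outside the ring: H7 and the acetyl group, whose carbonyl carbon is bonded directly to C7. The drawing fixes the configuration at C7, which is a stereocentre. C2, C6, C9 and C4 each bear one hydrogen and nothing else outside the ring. The one substituent at the reacting atoms is therefore the acetyl group on C7, the atom that gives up H7; C2, the atom that receives it, carries none. The unlabelled methylene carbon stands next to both C7 and C2, and none of its bonds changes.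

Now the step itself. H7-C7 breaks and H7-C2 forms: one bond is lost, one is made, and H7 goes from C7 to C2, the atoms at the two ends of the chain C7, C4, C9, C6, C2. Along that chain the other four bonds change. C7-C4 rises to a double bond and C9-C6 rises to a double bond, while C4-C9 drops to a single bond and C6-C2 drops to a single bond.

The product is an isomer of the reactant with the same ring of six carbons. C2 is now a methylene carbon carrying the former H7 and its original hydrogen, so the ring holds two neighbouring methylene carbons, C2 and the unlabelled one. C7 carries the acetyl group and no hydrogen, and the stereocentre of the reactant is gone. The acetyl group stays bonded to C7 throughout, and its carbonyl carbon now stands directly on the new diene, which runs C7, C4, C9, C6.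

How far a bond has come means the share that it has made of its change in Wiberg bond order between the path's two ends; energies are electronic, at B3LYP-D3(BJ)/def2-SVP, in the gas phase, counted from the minimum at the reactant end of the path. The barrier comes to 38.4 kcal/mol, the reaction energy to -5.5 kcal/mol. The saddle point has H7-C2 at 1.54 Å (bond order 0.41) and H7-C7 at 1.51 Å (bond order 0.43). There the two forming and breaking bonds have come 48% of their way on the mean; in its class, 508 steps computed alike, the median is 49% and eight of ten lie between 47% and 51%: this step lies at the lower edge of that span, within a point of its end. Halved at the median of their reaction energies, -3.4 kcal/mol, these steps show a median of 49% at the saddle points of the half with the lower reaction energies and of 50% in the other half: within a point of each other: in this class the two halves do not part; this step is of the half with the lower reaction energies. Its class beside two others computed alike, in the order of their median reaction energies; each gives that median and the median of how far the bonds have come at the saddle points: a 1,3-dipolar cycloaddition of a nitrone to an alkyne, 223 steps: -43.3 kcal/mol, 31%; a 4 pi electrocyclic ring closure of a pentadienyl cation, 43 steps: -19.5 kcal/mol, 29%; this step's class, 508 steps: -3.4 kcal/mol, 49%. On a next step of this step's class allow for 2 points to either side of the class's median: eight of ten or more of its steps lie within that.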